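`CC/[CH:9]=[N+:1](/C)[CH2-:4].CC[C:7]#[CH:5]`

One position varies in this series: the group on C9, which is ethyl, isopropyl, vinyl or acetyl. The ethyl member shows the reaction as drawn: `CC/[CH:9]=[N+:1](/C)[CH2-:4].CC[C:7]#[CH:5]>>CC[C@@H:9]1[N:1](C)[CH2:4][CH:5]=[C:7]1CC`. The other three start from `[CH2-:4]/[N+:1](C)=[CH:9]\C(C)C`, `C=C/[CH:9]=[N+:1](\[CH2-:4])C` and `[CH2-:4]/[N+:1](C)=[CH:9]\[C:8](C)=[O:2]`, and all four meet the same alkyne, `[CH:5]#[C:7]CC`. In each of the four partners C9 is joined to N1 by a double bond, and N1 also bears a methyl group and the methylene end C4; the drawing places a positive charge on N1 and a negative charge on C4. The alkyne brings C5, its terminal carbon, and C7, which bears an ethyl group.

In every member C9-C7 forms and C4-C5 forms. The triple bond C7-C5 becomes a double bond, and the product holds a five-membered ring made of N1, C4, C5, C7 and C9. In all four members C9-N1 drops to a single bond. The varied group stands directly on C9, one of the two carbons that take up a new bond, while C4 lies two bonds away from C9, through N1.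

As drawn, the members fall into two groups. Ethyl and isopropyl join C9 through a saturated carbon. Vinyl joins it through a carbon that is double-bonded to a further carbon, and acetyl through the carbonyl carbon C8, which is double-bonded to O2. At the transition state of the ethyl, isopropyl and vinyl members the reacting atoms form a ring of five atoms; the transition state of the acetyl member is s-cis, the non-reacting carbonyl group on C9 having its oxygen on the same side of its bond to C9 as the double bond C9-N1.

How high is the climb for each group on C9? For the energies that come now, unless something else is named, an energy here is an electronic energy at ωB97M-V/def2-TZVP on geometries from B3LYP-D3(BJ)/def2-SVP in the gas phase and a barrier is counted from the separated molecules. In rising order of the barrier in electronic energy above the separated molecules at ωB97M-V/def2-TZVP//B3LYP-D3(BJ)/def2-SVP in the gas phase: the vinyl member, 1.8 kcal/mol; the isopropyl member, 2.9 kcal/mol, and the ethyl member, 3.0 kcal/mol, about the same; the acetyl member, 7.2 kcal/mol.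

Which other quantity changes from member to member along with the barrier? Now the reaction energies. In rising order of the reaction energy in electronic energy between the separate, relaxed molecules of the two sides at ωB97M-V/def2-TZVP//B3LYP-D3(BJ)/def2-SVP in the gas phase: the isopropyl member, -86.4 kcal/mol; the ethyl member, -84.4 kcal/mol; the vinyl member, -82.0 kcal/mol; the acetyl member, -71.4 kcal/mol. Does the reaction energy go along with the barrier here?

Among the four members, in three of the five pairs that differ in both, the lower barrier in electronic energy above the separated molecules at ωB97M-V/def2-TZVP//B3LYP-D3(BJ)/def2-SVP in the gas phase goes with the lower reaction energy between the separate, relaxed molecules of the two sides, in the other two with the higher: the two do not go one way together.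

The forming bond C4-C5 is the next quantity, taken as its distance at the transition state. In rising order of the length of C4-C5 at the transition state: the acetyl member, 2.24 Å; the vinyl member, 2.31 Å; the isopropyl member, 2.46 Å; the ethyl member, 2.50 Å. And does this distance go along with the barrier?

Among the four members, in three of the five pairs that differ in both, the lower barrier in electronic energy above the separated molecules at ωB97M-V/def2-TZVP//B3LYP-D3(BJ)/def2-SVP in the gas phase goes with the longer C4-C5 distance at the transition state, in the other two with the shorter: the two do not go one way together.

Bond orders and charges at the transition state come next. Bond orders are Wiberg bond orders in the IAO basis and charges are IAO charges, at B3LYP-D3(BJ)/def2-SVP. Where on the path does the transition state stand? The transition state is early in all four members. How far have the forming bonds come in each member? On average the two forming bonds stand at 19% of their change in bond order at the transition state of the ethyl member, and on average the two forming bonds stand at 20% of their change in bond order at the transition state of the isopropyl member. For the two members with a double bond next to C9, on average the two forming bonds stand at 21% of their change in bond order at the transition state of the vinyl member, and on average the two forming bonds stand at 24% of their change in bond order at the transition state of the acetyl member.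

How evenly do the two forming bonds change? In rising order of the synchronicity at the transition state: the acetyl member, 0.76, and the vinyl member, 0.76, about the same; the isopropyl member, 0.95, and the ethyl member, 0.97, about the same. For the two members with a saturated group, the bonds can be compared directly: C4-C5 and C9-C7 are about equally far along at the transition state of the ethyl member, and at the transition state of the isopropyl member, C4-C5 and C9-C7 are about equally far along.

The charges begin on the alkyne carbons. The ethyl member has C7 with a charge of -0.07 e at the transition state of the ethyl member and C5 with a charge of -0.28 e. The isopropyl member carries C7 with a charge of -0.08 e at the transition state of the isopropyl member and C5 with a charge of -0.27 e. The vinyl member shows C7 with a charge of -0.06 e at the transition state of the vinyl member and C5 with a charge of -0.27 e. The acetyl member has C7 with a charge of -0.04 e at the transition state of the acetyl member and C5 with a charge of -0.26 e. The carbon that bears the varied group comes next. In rising order of the charge on C9 at the transition state: the acetyl member, -0.21 e; the isopropyl member, -0.15 e, and the ethyl member, -0.14 e, and the vinyl member, -0.14 e, about the same. The methylene end C4 stands across N1 from that carbon. In rising order of the charge on C4 at the transition state: the ethyl member, -0.32 e, and the isopropyl member, -0.31 e, about the same; the vinyl member, -0.26 e; the acetyl member, -0.20 e. Does the charge on C4 go along with the barrier here?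

Among the four members, in three of the five pairs that differ in both, the lower barrier in electronic energy above the separated molecules at ωB97M-V/def2-TZVP//B3LYP-D3(BJ)/def2-SVP in the gas phase goes with the more negative charge on C4 at the transition state, in the other two with the less negative: the two do not go one way together.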